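Here is the shape question I mentioned. The molecule carries a pair of benzene rings joined directly by a single bond, and a plain phenyl ring hangs from one of them on an ethane link: `c1cc(ccc1)CCc1c[c:1]([c:6]([cH:2]c1)-[c:8]1[c:9]([CH3:10])cc(c[cH:7]1)O)[OH:5]`. Opposite the joining bond, one ring carries a hydroxy group and the other carries the chain. The part to watch is C8-C6. The motion is a turn around the bond between two aromatic rings, through the flat form. Around C8-C6, C1 bears a hydroxy group, C2 bears a hydrogen, C9 bears a methyl group and C7 bears a hydrogen. The source of energies and coordinates is a neural network potential, OrbMol v2.

A forecaster studied this drawing and reasoned from the groups beside the axis. The forecaster treated the methyl on C9 and the hydroxyl on C1 as the substituents that counted, and set aside the far hydroxyl and the phenylethyl chain as sources of weak electronic effects at best. The specified flat form looked like the favourable one, with methyl passing H2, hydroxyl passing H7, and the far harder meeting of methyl with hydroxyl avoided. Methyl against H2 seemed the larger cost, relieved by bending the exocyclic bonds outward and splaying the rings, while hydroxyl against H7 seemed milder, the oxygen being small and its hydrogen free to point toward the open ring edge. A little conjugation gained across the bond on flattening was taken to offset some of this. At the start, the forecaster reasoned, the ortho groups would push the rings well out of one plane without reaching a right angle, and the hydroxyl hydrogen might lean toward the other ring's pi face, deepening the minimum and favouring a wider twist.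

Now for the calculation, followed along the path from start to finish. At the transition state C9 faces C2 and C7 faces C1. At the saddle point the torsion angle C9-C8-C6-C1 comes to 180°. The angle between the two ring planes is about 70° in the first minimum, 0° at the saddle and about 65° in the second minimum. The potential was trained to match ωB97M-V in def2-TZVPD. At the transition state, where C9 meets C2, H10···H2 is down to 1.92 Å. At the transition state, where C7 meets C1, H7···O5 is down to 1.93 Å. At the saddle point C8-C6 is 1.51 Å; it is 1.49 Å in the first minimum and 1.49 Å in the second minimum. In the first minimum the angle C7-C8-C6 is 120°, at the saddle point 119°, in the second minimum 120°. Gas-phase electronic energy is meant, counted from the starting minimum, unless noted. The path crosses a saddle point 13.1 kcal/mol above the start in electronic energy. The path started from one initial conformer. The same passage carries a barrier of 15.1 kcal/mol in free energy at 298 K, low modes treated after Grimme. The second minimum sits 1.2 kcal/mol above the first in electronic energy. The free energy of the step at 298 K comes to 1.0 kcal/mol. Leaving that minimum takes a return barrier of 11.9 kcal/mol in electronic energy. A second flat form, C9 beside C1, was left out.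

Now set the forecast beside those results. On the barrier in electronic energy the forecaster gave 8.0 kcal/mol, which is 5.1 kcal/mol too low. The guess for the twist at the start, 66°, lay about 4° too narrow.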